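Which bonds have to be made and broken when the two molecules in `N#CC[C:4]#[N+:8][S-:6].CO/[CH:9]=[CH:1]/C=O>>CO[C@@H:9]1[S:6][N:8]=[C:4](CC#N)[C@H:1]1C=O` react?

As drawn, from left to right, this step is a 1,3-dipolar cycloaddition of a nitrile sulfide to an alkene.

Two bonds have to be made: C4-C1 and S6-C9. No bond is broken outright; two bonds lose order instead. C4-N8 drops to a double bond, and C1-C9 drops to a single bond.

Now take the two molecules in turn. The nitrile sulfide `N#CC[C:4]#[N+:8][S-:6]` has a chain of three atoms at its reacting end: C4, N8 and S6. C4 is triply bonded to N8, N8 carries a positive formal charge, and S6, at the end of the chain, carries a negative one. C4 also bears a cyanomethyl group, a methylene carbon with a cyano group on it. The bonds of that group stay as drawn on both sides of the reaction. The two ends of the chain, C4 and S6, are the atoms that take up the new bonds.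

The alkene `CO/[CH:9]=[CH:1]/C=O` has C1 and C9 joined by its double bond, and each of these carbons carries one hydrogen. C9 bears a methoxy group and C1 bears a formyl group, and the two groups are drawn trans across the double bond. C4 bonds to the formyl-bearing carbon, C1, while S6 bonds to the methoxy-bearing carbon, C9.

The product `CO[C@@H:9]1[S:6][N:8]=[C:4](CC#N)[C@H:1]1C=O` holds a new five-membered ring of C9, S6, N8, C4 and C1, with no formal charge left on N8 or S6. C1 and C9 are now stereocentres as drawn.

Both barriers are electronic energies in the gas phase, counted from the complex of the two partners, on geometries from B3LYP-D3(BJ)/def2-SVP. From the separated molecules this step's barrier at B3LYP/def2-SVP reads 6.7 kcal/mol; they first bind to a complex 5.9 kcal/mol below them, and from that complex the barriers here are counted. The depth of the complex is no sharp number here: in a double-zeta basis close partners borrow each other's basis functions, and that lowers both the complex and the transition state by a few kcal/mol against the separated molecules. -2.4 kcal/mol: by so much this step's barrier moves from B3LYP/def2-SVP, 12.6 kcal/mol, to B3LYP-D3(BJ)/def2-SVP, 10.2 kcal/mol. Eight of ten of the 667 steps of its class computed alike show a move between -3.8 kcal/mol and -1.2 kcal/mol, with a median of -2.7 kcal/mol: this step lies inside that span. A next step of this class computed alike: its barrier at B3LYP/def2-SVP plus the class's median, give or take 1.5 kcal/mol, is what to expect at B3LYP-D3(BJ)/def2-SVP: it held in eight of ten or more of these steps. For this step too the sum came within the allowance: 9.9 kcal/mol, 0.3 kcal/mol from its barrier at B3LYP-D3(BJ)/def2-SVP; with nothing added the two barriers lie 2.4 kcal/mol apart; this step is itself among the 667 steps counted.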